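Notes to self on this fork. Four paths, one pair of starting structures: the dipole `C1CC1[N+:3](=[CH2:6])[O-:7]` and the imine `C[N:4]=[CH2:5]`. Each path takes these two molecules to a ring of five atoms: two new bonds form, one at each end of the dipole, C6 at one end and O7 at the other. The atoms waiting on the imine side are C5 and N4. C6-N3 drops to a single bond, and C5-N4 drops to a single bond. The cyclopropane ring stays on N3 and the methyl group stays on N4.

The fork is which end meets which. Joining C6 to C5 and O7 to N4 gives `C1CC1[N+:3](=[CH2:6])[O-:7].C[N:4]=[CH2:5]>>C[N:4]1[O:7][N:3](C2CC2)[CH2:6][CH2:5]1`: C6-C5 forms, O7-N4 forms, and the product is `C[N:4]1[CH2:5][CH2:6][N:3](C2CC2)[O:7]1`, with O7 bonded to N3 and N4. This way carries two names, the endo carbon to dipole carbon path and the exo carbon to dipole carbon path, with the same new bonds on both; I'll call the two the dipole carbon pair. For the exo carbon to dipole carbon path and for the endo carbon to dipole carbon path alike: this way round is one of two ways in which these two partners could add; calculation alone does not settle which way such partners take in an experiment. Joining C6 to N4 and O7 to C5 gives `C1CC1[N+:3](=[CH2:6])[O-:7].C[N:4]=[CH2:5]>>C[N:4]1[CH2:6][N:3](C2CC2)[O:7][CH2:5]1`: C6-N4 forms, O7-C5 forms, and the product is `C[N:4]1[CH2:5][O:7][N:3](C2CC2)[CH2:6]1`, with O7 bonded to N3 and C5. Again two names, the exo carbon to dipole oxygen path and the endo carbon to dipole oxygen path: the dipole oxygen pair. Inside each pair the bonds are the same and the shape differs: in the endo form the methyl group on N4 points to the side of N3, the dipole's middle atom, and in the exo form it points away from N3.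

What is open? What do the transition states look like, what barrier does each path have, and does endo or exo carry the lower barrier inside a pair? And what goes with the barrier across the four?

One convention for the transition states: by bond order is meant the Wiberg bond order in the IAO basis, at B3LYP-D3(BJ)/def2-SVP. Start with the endo form of the dipole carbon pair. The calculation finds C6-C5 at 1.89 Å and O7-N4 at 2.23 Å at the transition state of the endo carbon to dipole carbon path, and a synchronicity of 0.74 at the transition state of the endo carbon to dipole carbon path. The two forming bonds have made 46% of their change in bond order on average at the transition state of the endo carbon to dipole carbon path. Now the exo form of the dipole oxygen pair, with different bonds to read. The optimised structure has C6-N4 at 2.05 Å and O7-C5 at 1.97 Å at the transition state of the exo carbon to dipole oxygen path, with a synchronicity of 0.97 at the transition state of the exo carbon to dipole oxygen path. The two forming bonds have made 43% of their change in bond order on average at the transition state of the exo carbon to dipole oxygen path. Back to the dipole carbon pair for its exo form, where the same two bonds show C6-C5 at 1.90 Å and O7-N4 at 2.23 Å at the transition state of the exo carbon to dipole carbon path, alongside a synchronicity of 0.76 at the transition state of the exo carbon to dipole carbon path. The two forming bonds have made 47% of their change in bond order on average at the transition state of the exo carbon to dipole carbon path. Then the endo form of the dipole oxygen pair: its saddle point shows C6-N4 at 1.91 Å and O7-C5 at 2.21 Å at the transition state of the endo carbon to dipole oxygen path, and a synchronicity of 0.81 at the transition state of the endo carbon to dipole oxygen path. The two forming bonds have made 39% of their change in bond order on average at the transition state of the endo carbon to dipole oxygen path.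

Those are the geometries; now the heights. Energies are given in electronic energy at ωB97M-V/def2-TZVP//B3LYP-D3(BJ)/def2-SVP in the gas phase, unless something else is named, and a barrier is counted from the separated molecules. Each path has its barrier, and in rising order of the barrier in electronic energy above the separated molecules at ωB97M-V/def2-TZVP//B3LYP-D3(BJ)/def2-SVP in the gas phase: the endo carbon to dipole oxygen path, 10.9 kcal/mol; the exo carbon to dipole oxygen path, 14.8 kcal/mol; the exo carbon to dipole carbon path, 19.5 kcal/mol; the endo carbon to dipole carbon path, 27.3 kcal/mol. Inside the dipole oxygen pair, the barrier in electronic energy above the separated molecules at ωB97M-V/def2-TZVP//B3LYP-D3(BJ)/def2-SVP in the gas phase of the endo carbon to dipole oxygen path lies 3.9 kcal/mol below that of the exo carbon to dipole oxygen path. The endo carbon to dipole oxygen path is favoured over the exo carbon to dipole oxygen path, of the paths computed. Across the two pairs, the barrier in electronic energy above the separated molecules at ωB97M-V/def2-TZVP//B3LYP-D3(BJ)/def2-SVP in the gas phase of the endo carbon to dipole oxygen path lies 8.6 kcal/mol below that of the exo carbon to dipole carbon path.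

What sets the transition states apart? Where along the path each one stands comes next. The transition state of the endo carbon to dipole carbon path is central, and the transition state of the exo carbon to dipole carbon path is central. The transition state of the exo carbon to dipole oxygen path is central, while the transition state of the endo carbon to dipole oxygen path is early. Which new bond has come further on the dipole carbon pair, C6-C5 or O7-N4? At the transition state of the endo carbon to dipole carbon path, C6-C5 is further along than O7-N4, and at the transition state of the exo carbon to dipole carbon path, C6-C5 is further along than O7-N4. And on the exo form of the dipole oxygen pair, O7-C5 or C6-N4? O7-C5 and C6-N4 are about equally far along at the transition state of the exo carbon to dipole oxygen path.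

Then the two products. In the calculation, in rising order of the reaction energy in electronic energy between the separate, relaxed molecules of the two sides at ωB97M-V/def2-TZVP//B3LYP-D3(BJ)/def2-SVP in the gas phase: the endo carbon to dipole oxygen path, -26.6 kcal/mol, and the exo carbon to dipole oxygen path, -26.6 kcal/mol, about the same; the endo carbon to dipole carbon path, -1.9 kcal/mol, and the exo carbon to dipole carbon path, -1.9 kcal/mol, about the same. Does the lower barrier go with the lower reaction energy here? Among the four paths, in every pair that differs in both, the lower barrier in electronic energy above the separated molecules at ωB97M-V/def2-TZVP//B3LYP-D3(BJ)/def2-SVP in the gas phase goes with the lower reaction energy between the separate, relaxed molecules of the two sides; in two further pairs the barrier differs though the reaction energy does not.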